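Both reactions start from a ketene and the same aldehyde, `[O:1]=[CH:6]CF`. The two ketenes are `CO[C:9](C)=[C:5]=O` and `C[C:9](=[C:5]=O)C(C)C`. In each ketene C5 is the central carbon and C9 the terminal carbon, and C9 carries a methyl group in both members. The second group on C9 is the one change: methoxy in one member, isopropyl in the other. The aldehyde contributes C6, which bears the fluoromethyl group, and O1. For the methoxy member the whole reaction reads `CO[C:9](C)=[C:5]=O.FC[CH:6]=[O:1]>>CO[C@:9]1(C)[C:5](=O)[O:1][C@@H:6]1CF`. C9-C6 and C5-O1 are the two bonds that form. The product contains a four-membered ring. The changed group stands directly on an atom that gains a bond.

The forecaster reasoned that the isopropyl group would give neither bond any electronic help. The forecaster thought that this branched group would press on the incoming aldehyde as C9 turned tetrahedral. The forecaster expected the methoxy group to be small near the incoming aldehyde. The forecaster argued that its lone pair would make C9 a better nucleophile toward C6 (a mistake, since that lone pair pushes π density toward the far carbon, C5) and that its inductive pull would leave C5 open to attack by O1. The forecaster judged that the conjugation lost in the methoxy ketene would weigh less than these gains. The forecaster concluded that the methoxy member would have the lower barrier and guessed a size for the gap.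

Barriers are counted from the separated molecules; unless something else is named they are given in electronic energy, in the gas phase, at ωB97M-V/def2-TZVP//B3LYP-D3(BJ)/def2-SVP. On the direction of the effect, the blind forecast that the methoxy member would have the lower barrier holds: the barrier in electronic energy above the separated molecules at ωB97M-V/def2-TZVP//B3LYP-D3(BJ)/def2-SVP in the gas phase for the isopropyl member, 24.7 kcal/mol, is higher than that for the methoxy member, 20.0 kcal/mol. The size of the gap comes next: the blind forecast of 3.0 kcal/mol for the gap by which the methoxy member would lie below the other, both barriers taken in electronic energy above the separated molecules at ωB97M-V/def2-TZVP//B3LYP-D3(BJ)/def2-SVP in the gas phase, came out 1.7 kcal/mol too small, which counts as a hit. In the calculation, the barrier in electronic energy above the separated molecules at ωB97M-V/def2-TZVP//B3LYP-D3(BJ)/def2-SVP in the gas phase of the isopropyl member lies 4.7 kcal/mol above that of the methoxy member.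

The two transition states can now be read side by side, beginning with the bonds that form. By bond order is meant the Wiberg bond order in the IAO basis, by charge the IAO charge, at B3LYP-D3(BJ)/def2-SVP. The transition state is early in both members. For C9-C6 and C5-O1 taken as a pair, the mean share of their change in bond order that the two forming bonds have made at the transition state of the isopropyl member, 33%, is smaller than that at the transition state of the methoxy member, 40%. Between these two bonds in one member, at the transition state of the methoxy member, C5-O1 is further along than C9-C6. How evenly the two bonds change is the next question. In the calculation, the synchronicity at the transition state of the isopropyl member, 0.85, is larger than that at the transition state of the methoxy member, 0.66. Where the step ends, the reaction energy in electronic energy between the separate, relaxed molecules of the two sides at ωB97M-V/def2-TZVP//B3LYP-D3(BJ)/def2-SVP in the gas phase for the isopropyl member, -36.6 kcal/mol, is higher than that for the methoxy member, -45.1 kcal/mol.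

The charges on the four reacting atoms remain to be compared. The changed group sits on C9, the atom to look at next. There, the charge on C9 at the transition state of the methoxy member, 0.05 e, is more positive than that at the transition state of the isopropyl member, -0.12 e. At C6, the other end of that forming bond, the charge on C6 at the transition state of the methoxy member, 0.21 e, and that at the transition state of the isopropyl member, 0.20 e, are about the same. The second forming bond joins O1 to C5. At the oxygen end, the charge on O1 at the transition state of the methoxy member, -0.33 e, is more positive than that at the transition state of the isopropyl member, -0.49 e. At the carbon end, the charge on C5 at the transition state of the methoxy member, 0.39 e, is more negative than that at the transition state of the isopropyl member, 0.47 e.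

Does the charge on C5 at the transition state go along with the barrier in this pair?

In this pair the lower barrier in electronic energy above the separated molecules at ωB97M-V/def2-TZVP//B3LYP-D3(BJ)/def2-SVP in the gas phase goes with the less positive charge on C5 at the transition state.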